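`[CH3:7][CH3:5].[H]/N=C(/C)[C:2](C)=[CH2:3]`

Reacting atoms, as drawn: C2 carries a methyl group and the imine carbon, C3 is a bare methylene end with two hydrogens, and C5 and C7 carry three hydrogens each, among them H5 on C5 and H7 on C7. The reaction: `[CH3:7][CH3:5].[H]/N=C(/C)[C:2](C)=[CH2:3]>>[CH2:7]=[CH2:5].[H]/N=C(/C)[CH:2](C)[CH3:3]`. Two carbon-hydrogen bonds form, two carbon-hydrogen bonds break, a carbon-carbon single bond becomes a double bond and a carbon-carbon double bond becomes a single bond: this pattern the step shares with the other members of its class, steps that start from two molecules, all from a public data set, all recomputed at one level. The class takes in which changing bonds share an atom and leaves out all else in a structure; in size the members go up to 10 non-hydrogen atoms. Now my own walk through this one. The two molecules are ethane, `[CH3:7][CH3:5]`, and an imine, `[H]/N=C(/C)[C:2](=[CH2:3])C`, whose carbon-nitrogen double bond sits one bond away from the carbon-carbon double bond C2-C3. The imine carbon also bears a methyl group, and the imine nitrogen bears a hydrogen. Each carbon of ethane has one reacting hydrogen. C5-H5 breaks and C2-H5 forms, which puts H5 on C2. C7-H7 breaks and C3-H7 forms, which puts H7 on C3. C5-C7 rises to a double bond, and C2-C3 drops to a single bond. At the saddle point the reacting atoms C2, C3, H7, C7, C5 and H5 form a ring of six atoms. Products: ethene, `[CH2:7]=[CH2:5]`, and a saturated imine, `[H]/N=C(/C)[CH:2](C)[CH3:3]`, in which C2 now bears the former H5 and C3 is a methyl group holding the former H7. The two barriers are taken from the separated molecules; one level serves throughout, B3LYP-D3(BJ)/def2-SVP in the gas phase, for geometries and harmonic frequencies too; in this class two molecules meet at the saddle point. Vibrations keep half a quantum each even at absolute zero: the zero-point energy; its change on the way to the saddle point goes into the barrier. For this step the calculation gives 44.6 kcal/mol in electronic energy and 41.8 kcal/mol with zero-point energy: its correction is -2.8 kcal/mol. 74 steps of the class are counted: their median correction is -3.3 kcal/mol, and four of five run from -4.0 kcal/mol to -2.7 kcal/mol; this step's correction lies inside that range. On a further step of the class take 3.3 kcal/mol off the electronic barrier and keep a margin of 0.7 kcal/mol: that held in at least four of five counted steps. Checked on this step itself: 41.3 kcal/mol from the rule, 41.8 kcal/mol from the calculation, a distance of 0.5 kcal/mol, inside the margin. This step's electronic barrier is better taken from ωB97M-V/def2-TZVP, which on the same geometries gives 53.2 kcal/mol.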